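Which way round does `[CH:4]#[N+:7][NH-:2]` add across `C/[CH:1]=[CH:9]/OC(F)(F)F`?

I start with the atoms. In the molecule with two nitrogens, C4 is triply bonded to N7, and N7 is bonded to N2. N7 is drawn with a plus sign, N2 with a minus sign. The ends of that three-atom chain are C4 and N2. I turn to the alkene. C1 carries the methyl group, C9 carries the trifluoromethoxy group, and a double bond joins them. Each chain end has to meet an alkene carbon. There are two ways to pair them, so the fork is plain.

One pairing is `[CH:4]#[N+:7][NH-:2].C/[CH:1]=[CH:9]/OC(F)(F)F>>C[C@@H:1]1[NH:2][N:7]=[CH:4][C@H:9]1OC(F)(F)F`. Here C4-C9 forms and N2-C1 forms. This is the trifluoromethoxy-bearing carbon at carbon path. In its product `C[C@@H:1]1[NH:2][N:7]=[CH:4][C@H:9]1OC(F)(F)F`, C9 is bonded to C4 and C1 is bonded to N2.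

The other pairing is `[CH:4]#[N+:7][NH-:2].C/[CH:1]=[CH:9]/OC(F)(F)F>>C[C@H:1]1[CH:4]=[N:7][NH:2][C@@H:9]1OC(F)(F)F`. Here C4-C1 forms and N2-C9 forms. This is the trifluoromethoxy-bearing carbon at nitrogen path. In its product `C[C@H:1]1[CH:4]=[N:7][NH:2][C@@H:9]1OC(F)(F)F`, C9 is bonded to N2 and C1 is bonded to C4.

Each product has a ring of five atoms. In each, C1-C9 drops to a single bond. In each, C4 and N7 are drawn with a double bond, and N2 keeps its hydrogen. The bonds are settled. The open questions are these. How far have the new bonds come at each transition state? How high is each barrier? Can the two barriers separate the paths?

I fix my terms before I go on: by bond order is meant the Wiberg bond order in the IAO basis, by charge the IAO charge, at B3LYP-D3(BJ)/def2-SVP.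

I take the trifluoromethoxy-bearing carbon at carbon path now. The reacting atoms form a ring of five atoms at its saddle point. The optimised structure has 2.27 Å for C4-C9 and 2.37 Å for N2-C1 at the transition state of the trifluoromethoxy-bearing carbon at carbon path. Which of its two new bonds has come further? At the transition state of the trifluoromethoxy-bearing carbon at carbon path, C4-C9 and N2-C1 are about equally far along.

I go to the trifluoromethoxy-bearing carbon at nitrogen path. Its saddle point also has a ring of five reacting atoms. The optimised structure has 2.23 Å for C4-C1 and 2.45 Å for N2-C9 at the transition state of the trifluoromethoxy-bearing carbon at nitrogen path.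

Where on the path does each saddle point stand? The transition state is early in both paths.

Now I need heights. Energies are given in electronic energy at ωB97M-V/def2-TZVP//B3LYP-D3(BJ)/def2-SVP in the gas phase and a barrier is counted from the separated molecules, unless something else is named. In the calculation, the barrier in electronic energy above the separated molecules at ωB97M-V/def2-TZVP//B3LYP-D3(BJ)/def2-SVP in the gas phase on the trifluoromethoxy-bearing carbon at nitrogen path, 10.8 kcal/mol, and that on the trifluoromethoxy-bearing carbon at carbon path, 10.7 kcal/mol, are about the same. I set the two side by side: the barrier in electronic energy above the separated molecules at ωB97M-V/def2-TZVP//B3LYP-D3(BJ)/def2-SVP in the gas phase of the trifluoromethoxy-bearing carbon at carbon path and that of the trifluoromethoxy-bearing carbon at nitrogen path lie 0.1 kcal/mol apart, which counts as about the same. I commit to the verdict here. The trifluoromethoxy-bearing carbon at carbon path and the trifluoromethoxy-bearing carbon at nitrogen path lie too close to name a winner.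

What sets the two transition states apart? I begin with the chain ends. The two paths are about the same in the charge on C4 and the charge on N2, all at the transition state. I move to the alkene carbons. The calculation places 0.02 e on C9 at the transition state of the trifluoromethoxy-bearing carbon at carbon path and -0.15 e on C1. The same two atoms on the rival path carry 0.05 e on C9 at the transition state of the trifluoromethoxy-bearing carbon at nitrogen path and -0.18 e on C1.

The two products are still to compare. The reaction energy in electronic energy between the separate, relaxed molecules of the two sides at ωB97M-V/def2-TZVP//B3LYP-D3(BJ)/def2-SVP in the gas phase on the trifluoromethoxy-bearing carbon at carbon path, -67.5 kcal/mol, is higher than that on the trifluoromethoxy-bearing carbon at nitrogen path, -72.7 kcal/mol.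

I take one more look at the two barriers. The barrier in electronic energy above the separated molecules at B3LYP-D3(BJ)/def2-SVP in the gas phase on the trifluoromethoxy-bearing carbon at nitrogen path, 6.9 kcal/mol, and that on the trifluoromethoxy-bearing carbon at carbon path, 6.9 kcal/mol, are about the same.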